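`CC(C)(C)[N+:6](=[CH2:9])[CH-:10]/[CH:8]=[C:2](/C)[CH3:1]`

A: The bonds to watch are H1-C1 and H1-C9, in `CC(C)(C)[N+:6](=[CH2:9])[CH-:10]/[CH:8]=[C:2](/C)[CH3:1]>>CC(C)(C)[N:6]([CH3:9])/[CH:10]=[CH:8]\[C:2](C)=[CH2:1]`. H1-C1 breaks and H1-C9 forms.

B: What else changes in the drawing?

A: C2-C8 drops to a single bond and N6-C9 drops to a single bond. C1-C2 rises to a double bond and C8-C10 rises to a double bond. N6 carries the plus charge and C10 the minus charge on the left; the right side is drawn without charges.

B: Which atoms lie between C1 and C9?

A: C2, C8, C10 and N6, along the chain. The step drawn here, read from left to right, is a [1,6] shift of hydrogen from a methyl group, cis to the dipole on the far carbon of the vinyl group, to the methylene end of a vinyl azomethine ylide, giving an N-methyl-1-aminodiene.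

B: That leaves the open questions. How high is the saddle point? How far does that height move from one kind of energy to the next, and from one level of theory to the next?

A: We need a setting. The setting, unless another is named: electronic energy, ωB97M-V/def2-TZVP//B3LYP-D3(BJ)/def2-SVP, the gas phase, with a barrier measured from the reactant at its lowest located minimum. Here the calculation gives a barrier that comes to 9.2 kcal/mol above the reactant at its lowest located minimum, in electronic energy at ωB97M-V/def2-TZVP//B3LYP-D3(BJ)/def2-SVP in the gas phase.

B: That is the bare electronic energy. What happens with zero-point energy?

A: The calculation reaches a barrier that comes to 7.5 kcal/mol above the reactant at its lowest located minimum, in electronic energy with zero-point energy at ωB97M-V/def2-TZVP//B3LYP-D3(BJ)/def2-SVP in the gas phase. Going from electronic energy to electronic energy with zero-point energy at B3LYP-D3(BJ)/def2-SVP in the gas phase lowers the barrier, counted from the reactant at its lowest located minimum, by 1.7 kcal/mol.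

B: And enthalpy?

A: Enthalpy gives a barrier that comes to 6.6 kcal/mol above the reactant at its lowest located minimum, in enthalpy at ωB97M-V/def2-TZVP//B3LYP-D3(BJ)/def2-SVP in the gas phase. Going from electronic energy to enthalpy at B3LYP-D3(BJ)/def2-SVP in the gas phase lowers the barrier, counted from the reactant at its lowest located minimum, by 2.6 kcal/mol.

B: What do we mean by the free energy of activation?

A: It is the difference between the saddle point and the reactant, the quantity that sets the rate in transition state theory.

B: And its value?

A: The harmonic treatment yields a barrier that comes to 8.6 kcal/mol above the reactant at its lowest located minimum, in free energy (harmonic, 1 atm) at ωB97M-V/def2-TZVP//B3LYP-D3(BJ)/def2-SVP in the gas phase. Going from electronic energy to free energy (harmonic, 1 atm) at B3LYP-D3(BJ)/def2-SVP in the gas phase moves the barrier, counted from the reactant at its lowest located minimum, by 0.6 kcal/mol: the two values count as about the same.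

B: And the low modes?

A: The treatment after Grimme yields a barrier that comes to 8.4 kcal/mol above the reactant at its lowest located minimum, in free energy (low modes after Grimme, 1 atm) at ωB97M-V/def2-TZVP//B3LYP-D3(BJ)/def2-SVP in the gas phase. Going from electronic energy to free energy (low modes after Grimme, 1 atm) at B3LYP-D3(BJ)/def2-SVP in the gas phase moves the barrier, counted from the reactant at its lowest located minimum, by 0.8 kcal/mol: the two values count as about the same.

B: The standard state is the last item on the way.

A: The harmonic route then reaches a barrier that comes to 8.6 kcal/mol above the reactant at its lowest located minimum, in free energy (harmonic, 1 M) at ωB97M-V/def2-TZVP//B3LYP-D3(BJ)/def2-SVP in the gas phase. The route after Grimme reaches a barrier that comes to 8.4 kcal/mol above the reactant at its lowest located minimum, in free energy (low modes after Grimme, 1 M) at ωB97M-V/def2-TZVP//B3LYP-D3(BJ)/def2-SVP in the gas phase.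

B: What about the same geometries at other levels?

A: With the saddle point and the minima on both sides kept as optimised at B3LYP-D3(BJ)/def2-SVP, the barrier in electronic energy above the reactant at its lowest located minimum in the gas phase comes to 7.0 kcal/mol at B3LYP-D3(BJ)/def2-SVP, 9.3 kcal/mol at B3LYP/6-31G(d), 6.1 kcal/mol at ωB97X-D/def2-SVP and 9.2 kcal/mol at ωB97M-V/def2-TZVP.

B: How does the smallest basis stand against the geometry's own level?

A: From B3LYP-D3(BJ)/def2-SVP to B3LYP/6-31G(d)//B3LYP-D3(BJ)/def2-SVP the barrier, counted from the reactant at its lowest located minimum, rises by 2.3 kcal/mol (this shift includes the effect of dropping the dispersion correction); both barriers are in electronic energy in the gas phase.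

B: And the remaining level?

A: From B3LYP-D3(BJ)/def2-SVP to ωB97X-D/def2-SVP//B3LYP-D3(BJ)/def2-SVP the barrier, counted from the reactant at its lowest located minimum, moves by 0.9 kcal/mol: the two values count as about the same; both barriers are in electronic energy in the gas phase.

B: Where does the step lead?

A: The step shows a -22.5 kcal/mol reaction energy between the minima at the two ends of the path, in electronic energy at B3LYP-D3(BJ)/def2-SVP in the gas phase. The path has a -27.2 kcal/mol reaction energy between the minima at the two ends of the path, in electronic energy at ωB97M-V/def2-TZVP//B3LYP-D3(BJ)/def2-SVP in the gas phase.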